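`CO[B:1](OC)[C@H:7]1[CH:3]=[CH:6][CH:2]=[C:4]1F`

Let us start with what is drawn on the board. The reactant has a five-membered carbon ring with a dimethoxyboryl group on it. The boron, B1, sits on C7, a saturated ring carbon that also carries a hydrogen. One neighbour of C7, namely C4, carries the fluorine, and the other neighbour, C3, carries a hydrogen. The reaction as drawn is `CO[B:1](OC)[C@H:7]1[CH:3]=[CH:6][CH:2]=[C:4]1F>>CO[B:1](OC)[C@@H:3]1[CH:7]=[C:4](F)[CH:2]=[CH:6]1`. The step drawn here, read from left to right, is a [1,5]-sigmatropic shift of a boryl group around a cyclopentadiene ring.

Reading across the arrow, B1-C3 forms and B1-C7 breaks. C7-C4 and C6-C2 each rise to a double bond, while C3-C6 and C2-C4 each drop to a single bond. In `CO[B:1](OC)[C@H:3]1[CH:6]=[CH:2][C:4](F)=[CH:7]1` the boron-bearing carbon C3 has C7 and C6 as its ring neighbours, so the fluorine-bearing C4 stands one atom removed from it.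

How high is the saddle point between these two structures? How does that figure move as we change the kind of energy? From which minimum do we count it? And where does the step end up?

Let us fix our terms: unless something else is named, an energy here is an electronic energy at ωB97M-V/def2-TZVP on geometries from B3LYP-D3(BJ)/def2-SVP in the gas phase, and a barrier is counted from the reactant at its lowest located minimum. On that footing, the calculation assigns the step a barrier of 14.2 kcal/mol in electronic energy above the reactant at its lowest located minimum at ωB97M-V/def2-TZVP//B3LYP-D3(BJ)/def2-SVP in the gas phase.

Now we walk through the kinds of energy. Zero-point energy is the vibrational energy that a molecule keeps even at absolute zero. With that term included, the step has a barrier of 13.2 kcal/mol in electronic energy with zero-point energy above the reactant at its lowest located minimum at ωB97M-V/def2-TZVP//B3LYP-D3(BJ)/def2-SVP in the gas phase. Enthalpy comes next, with a barrier of 12.9 kcal/mol in enthalpy above the reactant at its lowest located minimum at ωB97M-V/def2-TZVP//B3LYP-D3(BJ)/def2-SVP in the gas phase. Turning to free energy, we write a barrier of 13.7 kcal/mol in free energy (harmonic, 1 atm) above the reactant at its lowest located minimum at ωB97M-V/def2-TZVP//B3LYP-D3(BJ)/def2-SVP in the gas phase. Treating the low modes separately, we write a barrier of 13.5 kcal/mol in free energy (low modes after Grimme, 1 atm) above the reactant at its lowest located minimum at ωB97M-V/def2-TZVP//B3LYP-D3(BJ)/def2-SVP in the gas phase.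

The standard state is the remaining item on the board. The harmonic treatment now brings a barrier of 13.7 kcal/mol in free energy (harmonic, 1 M) above the reactant at its lowest located minimum at ωB97M-V/def2-TZVP//B3LYP-D3(BJ)/def2-SVP in the gas phase. The treatment of the low modes brings a barrier of 13.5 kcal/mol in free energy (low modes after Grimme, 1 M) above the reactant at its lowest located minimum at ωB97M-V/def2-TZVP//B3LYP-D3(BJ)/def2-SVP in the gas phase.

Now the starting point of the count. The minimum at the reactant end of the path is a starting point of its own, and from it we write a barrier of 14.6 kcal/mol in electronic energy above the minimum at the reactant end of the path at ωB97M-V/def2-TZVP//B3LYP-D3(BJ)/def2-SVP in the gas phase.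

Where does the step lead? The step shows a reaction energy in electronic energy between the minima at the two ends of the path at B3LYP-D3(BJ)/def2-SVP in the gas phase that comes to 0.2 kcal/mol. It also shows a reaction energy in electronic energy between the minima at the two ends of the path at ωB97M-V/def2-TZVP//B3LYP-D3(BJ)/def2-SVP in the gas phase that comes to -0.1 kcal/mol.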